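Draw the two reactants side by side, `[CH:7]1=[CH:6][C@@H:2](c2ccoc2)[N:8]=[N:4][CH2:5]1` and `[CH:7]1=[CH:6][C@H:2](C2CCC2)[N:8]=[N:4][CH2:5]1`, and they differ in one group only. Both are six-membered rings. Going round the ring, C2 carries the varied group and is joined to N8 and C6. N8 is double-bonded to N4, N4 is joined to the methylene end C5, and C5 is joined to C7. C6 and C7 share the carbon-carbon double bond of the ring. In the step, C2-N8 breaks and C5-N4 breaks, and N4 and N8 leave as dinitrogen. C2-C6 and C7-C5 each rise to a double bond and N4-N8 rises to a triple bond, while C6-C7 drops to a single bond. The change therefore sits directly on an atom that loses a bond: the 3-furyl group in one member, the cyclobutyl group in the other.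

The forecaster reasoned that C2 would flatten as C2-N8 lengthened, and that the furan ring could then begin to conjugate with the forming diene. The forecaster thought the furan oxygen would also stabilise electron-deficient character at C2. The forecaster judged that the cyclobutyl group would behave as a plain saturated alkyl group with no extended conjugation to offer. The forecaster expected the 3-furyl member to have the lower barrier, and it guessed a size for the gap.

Energies are given in electronic energy at ωB97M-V/def2-TZVP//B3LYP-D3(BJ)/def2-SVP in the gas phase, unless something else is named, and a barrier is counted from the reactant at its lowest located minimum. For the ranking of the two members, the blind forecast that the 3-furyl member would have the lower barrier holds: the barrier in electronic energy above the reactant at its lowest located minimum at ωB97M-V/def2-TZVP//B3LYP-D3(BJ)/def2-SVP in the gas phase for the 3-furyl member, 12.9 kcal/mol, is lower than that for the cyclobutyl member, 15.2 kcal/mol. The blind forecast of 2.5 kcal/mol for the gap by which the 3-furyl member would lie below the other, both barriers taken in electronic energy above the reactant at its lowest located minimum at ωB97M-V/def2-TZVP//B3LYP-D3(BJ)/def2-SVP in the gas phase, came out 0.2 kcal/mol too large, which counts as a hit. The barrier in electronic energy above the reactant at its lowest located minimum at ωB97M-V/def2-TZVP//B3LYP-D3(BJ)/def2-SVP in the gas phase of the cyclobutyl member lies 2.3 kcal/mol above that of the 3-furyl member. Beside it stands a second pair of barriers: the barrier in electronic energy above the reactant at its lowest located minimum at B3LYP-D3(BJ)/def2-SVP in the gas phase for the cyclobutyl member, 11.9 kcal/mol, is higher than that for the 3-furyl member, 8.5 kcal/mol.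

Now to the two transition states and the bonds that break there. The group stands on C2. The bond to ask about next is C2-N8. Bond orders are Wiberg bond orders in the IAO basis, at B3LYP-D3(BJ)/def2-SVP. On its length, C2-N8 at the transition state of the cyclobutyl member, 1.83 Å, is shorter than that bond at the transition state of the 3-furyl member, 1.94 Å. In bond order, the share of its change in bond order that C2-N8 has made at the transition state of the 3-furyl member, 43%, and that at the transition state of the cyclobutyl member, 40%, are about the same.

The other breaking bond is C5-N4, at the methylene end of the ring. For this bond, C5-N4 at the transition state of the cyclobutyl member, 1.86 Å, is longer than that bond at the transition state of the 3-furyl member, 1.72 Å, and the share of its change in bond order that C5-N4 has made at the transition state of the 3-furyl member, 30%, is smaller than that at the transition state of the cyclobutyl member, 41%.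

Now each member by itself. Within the 3-furyl member, C5-N4 at the transition state of the 3-furyl member, 1.72 Å, is shorter than C2-N8, 1.94 Å, and the transition state of the 3-furyl member is early. Within the cyclobutyl member, C5-N4 and C2-N8 are about equally far along at the transition state of the cyclobutyl member, and the transition state of the cyclobutyl member is central.

Then to where the step ends: the reaction energy in electronic energy between the separate, relaxed molecules of the two sides at ωB97M-V/def2-TZVP//B3LYP-D3(BJ)/def2-SVP in the gas phase for the 3-furyl member, -39.5 kcal/mol, is lower than that for the cyclobutyl member, -36.9 kcal/mol.

And the C5-N4 distance at the transition state: does it go with the barrier in this pair?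

In this pair the lower barrier in electronic energy above the reactant at its lowest located minimum at ωB97M-V/def2-TZVP//B3LYP-D3(BJ)/def2-SVP in the gas phase goes with the shorter C5-N4 distance at the transition state.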